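`C[N+:1](=[CH2:2])[N-:6]C(=O)C(F)(F)F.C/[CH:3]=[CH:9]\OC(F)(F)F>>C[N:1]1[CH2:2][C@@H:3](C)[C@@H:9](OC(F)(F)F)[N:6]1C(=O)C(F)(F)F`

`C[N+:1](=[CH2:2])[N-:6]C(=O)C(F)(F)F.C/[CH:3]=[CH:9]\CC#N>>C[N:1]1[CH2:2][C@@H:3](C)[C@@H:9](CC#N)[N:6]1C(=O)C(F)(F)F`

The two reactions shown share their class: either one, taken from left to right as drawn, is a 1,3-dipolar cycloaddition of an azomethine imine to an alkene.

Both reactions have the same azomethine imine on the left-hand side, `C[N+:1](=[CH2:2])[N-:6]C(=O)C(F)(F)F`, and a five-membered ring on the right-hand side. In the azomethine imine, N1 bears a positive formal charge, a methyl group and a double bond to the methylene carbon C2, while N6 bears a negative formal charge and a trifluoroacetyl group. The second molecule on the left-hand side is an alkene with the double bond C3-C9, and C3 carries a methyl group. The ring on the right-hand side is made up of N1, C2, C3, C9 and N6, and it has no formal charges. Two bonds form, C2-C3 and N6-C9. C2-N1 drops to a single bond, and C3-C9 drops to a single bond as well. No pair of atoms bonded on the left-hand side is parted on the right-hand side.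

The one group that is changed stands on C9, an atom whose bonds change. In the trifluoromethoxy member, the oxygen of the trifluoromethoxy group is bonded directly to C9, on the alkene on the left-hand side and on the ring carbon next to N6 on the right-hand side. In the cyanomethyl member, the methylene carbon of the cyanomethyl group holds that place on C9 on both sides, and the cyano group is attached to that methylene carbon.

Both reaction energies are defined alike: the difference between the separate, relaxed molecules of the two sides, with the left-hand side subtracted; two reaction energies within 1.0 kcal/mol of each other are too close to call; otherwise the more negative one is named as the lower; structures are not part of the comparison: reactants and products are those of B3LYP-D3(BJ)/def2-SVP, and so are the harmonic frequencies; the four reaction energies are computed at B3LYP-D3(BJ)/def2-SVP for the gas phase; free energy is meant at 298.15 K, with each molecule as an ideal gas at 1 atm; where two molecules become one, the free motion of two is traded for vibration in one, and the entropy so lost puts the reaction energy in free energy above the electronic one.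

In electronic energy, -46.0 kcal/mol is computed as the reaction energy of the trifluoromethoxy member, -45.8 kcal/mol as that of the cyanomethyl member; the two differ by 0.2 kcal/mol: too close to call.

The trifluoromethoxy member's reaction energy in free energy amounts to -26.7 kcal/mol, the cyanomethyl member's to -24.7 kcal/mol: the trifluoromethoxy member is lower in reaction energy by 2.0 kcal/mol.

On paper, the cyanomethyl member's reaction forwards and the trifluoromethoxy member's backwards add up to an exchange, whose energy is the cyanomethyl member's reaction energy less the trifluoromethoxy member's.

The step from electronic energy to free energy changes the reaction energy of the trifluoromethoxy member by +19.3 kcal/mol and that of the cyanomethyl member by +21.1 kcal/mol; the difference reads +0.2 kcal/mol in electronic energy and +2.0 kcal/mol in free energy and so changes by 1.8 kcal/mol.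

For this class the count runs over 113 pairs, which draw on 146 reactions: by size, reaction energies shift by 18.5 kcal/mol in the median and differences change by 0.6 kcal/mol; eight in ten differences change by no more than 1.0 kcal/mol; 82 pairs can be ranked in electronic energy, and in free energy the ranking is unchanged in 72, reversed in none and lost, as too close, in 10; the pairs counted for the class include this pair.

On a further pair from this class, no correction is applied: the difference in electronic energy is taken over in free energy, and eight times out of ten that misses by 1.0 kcal/mol or less; of the 82 ranked pairs the ranking survives in 72; single reaction energies are shifted at least twice as much, 18.5 kcal/mol against 0.6 kcal/mol in the median; the accuracy of the harmonic treatment is not what these counts test.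

Held against that rule, this pair's difference changes by 1.8 kcal/mol, outside the rule's 1.0 kcal/mol; and a ranking is possible in free energy (the trifluoromethoxy member lower) but not in electronic energy.

How often such an estimate holds was counted on some computed cases of the class; for further cases it may hold less often.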